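The reactant `C=[CH:7][O:5][CH:4]=[C:10](N)N` is a divinyl ether with unequal ends. On one side of O5 stands a plain vinyl group, attached through C7, which bears one hydrogen. On the other side O5 is bonded to C4, and C4 is doubly bonded to C10, the carbon that carries both amino groups. The same molecule, relabelled for the second channel, is `C=[CH:7]O[CH:4]=[C:10](N)[NH2:8]`: there N8 is one of the two amino nitrogens, H8 one of its hydrogens, and H7 the hydrogen on C7.

Two channels were located from this structure. In channel 1, `C=[CH:7][O:5][CH:4]=[C:10](N)N>>C=[CH:7][C:10](N)(N)[CH:4]=[O:5]`, the vinyl group changes its place of attachment: C10-C7 forms and C7-O5 breaks. In the drawn product C10-C4 drops to a single bond and C4-O5 rises to a double bond, giving an aldehyde group next to a carbon that bears two amino groups and the vinyl group. The reacting atoms form a ring of four atoms at the transition state. In channel 2, `C=[CH:7]O[CH:4]=[C:10](N)[NH2:8]>>[H]/[N:8]=[C:10](\N)[CH:4]1O[C:7]1=C.[H][H]`, molecular hydrogen is expelled. H8-H7 forms, C4-C7 forms, C7-H7 breaks and N8-H8 breaks. The organic product contains a three-membered ring of one oxygen and two carbons, with an exocyclic methylene group on one of them. Here C10-C4 drops to a single bond and C10-N8 rises to a double bond, and the reacting atoms form a ring of six atoms at the transition state.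

From the structures alone, the forecaster reasoned that a shift of the vinyl group within a four-membered arrangement should be geometrically demanding. It reasoned further that the two amino groups would push electron density onto C10 (probably a mistake, as such donors push it onto the far carbon, C4), and that this supposed polarisation and the carbonyl group gained in the product should ease the shift. For channel 2 the forecaster argued that joining two hydrogens from atoms several bonds apart while closing a small ring would demand a compressed, many-centre arrangement with poor overlap. The forecaster expected that channel 1 would have the clearly lower barrier, and it guessed a wide gap.

For all energies that follow, the level is B3LYP-D3/TZVP in the gas phase and the energies are given in electronic energy, unless something else is named; a barrier is counted from the reactant as the data set optimised it on its own. The energies are the RGD1 data set's own, at B3LYP-D3/TZVP; the set assigned each saddle point to its reaction with a trained classifier and reports no path followed from any of them at a DFT level; bond orders and charges are ours, at B3LYP-D3(BJ)/def2-SVP on the data set's geometries. On the ranking of the two barriers, the blind forecast that channel 1 would have the lower barrier holds: the barrier in electronic energy at B3LYP-D3/TZVP in the gas phase (above the reactant as the data set optimised it on its own) on channel 1, 73.2 kcal/mol, is lower than that on channel 2, 87.7 kcal/mol. The blind forecast of 35.0 kcal/mol for the gap by which channel 1 would lie below the other, both barriers taken in electronic energy at B3LYP-D3/TZVP in the gas phase (above the reactant as the data set optimised it on its own), came out 20.5 kcal/mol too large.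

The geometry of each saddle point can now be examined. The optimised structure has 1.94 Å for C10-C7 and 1.66 Å for C7-O5 at the transition state of channel 1. For the other channel the calculation finds 0.99 Å for H8-H7 and 1.54 Å for C4-C7 and 1.49 Å for C7-H7 and 1.33 Å for N8-H8 at the transition state of channel 2. To express how far these bonds have changed, bond orders are Wiberg bond orders in the IAO basis, at B3LYP-D3(BJ)/def2-SVP on the data set's geometries. In these terms, on average the two forming and breaking bonds stand at 46% of their change in bond order at the transition state of channel 1. By the same measure, on average the four forming and breaking bonds stand at 59% of their change in bond order at the transition state of channel 2. As to position, the transition state is central in both channels. Within the six-membered arrangement the bonds can be compared in pairs: at the transition state of channel 2, H8-H7 is less advanced than C4-C7, and C4-C7 is further along than C7-H7 at the transition state of channel 2. Likewise, at the transition state of channel 2, C4-C7 is further along than N8-H8, and at the transition state of channel 2, H8-H7 is less advanced than C7-H7. How evenly do the bonds change in each channel? The synchronicity at the transition state of channel 1, 0.86, and that at the transition state of channel 2, 0.85, are about the same.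

The two product sides are also distinguished energetically: the reaction energy in electronic energy at B3LYP-D3/TZVP in the gas phase (between the molecules of the two sides, each as the data set optimised it on its own) on channel 1, -5.8 kcal/mol, is lower than that on channel 2, 36.7 kcal/mol.

What the calculation establishes on the competition is limited to the two barriers: channel 1 has the lower barrier of the two channels told here, and the barrier in electronic energy at B3LYP-D3/TZVP in the gas phase (above the reactant as the data set optimised it on its own) of channel 2 lies 14.5 kcal/mol above that of channel 1.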